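The forecaster thought first of a ring diene and a carbonyl partner on seeing `C[Si](C)(C)[c:9]1o[cH:7][cH:6][cH:1]1.FC(F)[CH:4]=[O:8]>>C[Si](C)(C)[C@:9]12O[C@H:7]([CH:6]=[CH:1]1)[C@H:4](C(F)F)[O:8]2`.

As drawn, from left to right, this step is a hetero-Diels-Alder reaction of a diene with a heterodienophile.

Partner A is `C[Si](C)(C)[c:9]1[cH:1][cH:6][cH:7]o1`, which bears C1, C6, C7 and C9, and partner B is `[O:8]=[CH:4]C(F)F`, which bears C4 and O8. What do the drawn structures say? The ring of partner A has five atoms: C9, C1, C6, C7 and the ring oxygen. The trimethylsilyl group stands on C9, while C7 carries a hydrogen. In partner B, C4 carries the difluoromethyl group and a hydrogen, and it is double-bonded to O8. Two bonds form, C7-C4 and C9-O8. In the drawn product, C6-C1 rises to a double bond, and C7-C6, C1-C9 and C4-O8 each drop to a single bond.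

How should the new contacts look at the transition state? The forecaster reasoned that the difluoromethyl group would make C4 strongly electrophilic. It reasoned that the silyl group would stabilize positive character developing on C9. From these two effects it expected a tight contact between C7 and C4, with O8 reaching C9 from a greater distance.

How high should the barrier be? The forecaster reasoned that the ring would be a reluctant diene. It expected the carbonyl group to be a hesitant partner even when activated. A free-energy barrier would carry the cost of joining two molecules on top of that.

What character should the transition state have? It should sit midway, resembling neither the reactants nor the product.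

Where do the two contacts land? The calculation locates a saddle point with a single imaginary frequency of 327i cm-1, and there the optimised structure has C7-C4 measuring 1.76 Å at the transition state. The forecast of 2.05 Å for C7-C4 is 0.29 Å longer than the calculated value. The oxygen contact comes next, with C9-O8 measuring 2.06 Å. The forecast of 2.40 Å for C9-O8 is 0.34 Å longer than the calculated value. The path ends with C7-C4 measuring 1.57 Å at the product end of the path and C9-O8 measuring 1.48 Å.

What is the state of the bonding at the saddle point? The charges are IAO charges and the bond orders are of Wiberg's kind, in the IAO basis, at B3LYP-D3(BJ)/def2-SVP. The new bonds carry a bond order of 0.68 for C7-C4 at the transition state and a bond order of 0.36 for C9-O8. Within the ring the structure has a bond order of 1.66 for C6-C1, a bond order of 1.14 for C7-C6 and a bond order of 1.21 for C1-C9. The carbonyl group of partner B has a bond order of 1.27 for C4-O8. C7-C4 stands at 73% of its change in bond order, and C9-O8 stands at 40% of its change in bond order. At the transition state, C7-C4 is further along than C9-O8. The two forming bonds have made 56% of their change in bond order on average at the transition state, with a synchronicity of 0.71 at the transition state. The blind forecast that the transition state would be central holds: this is a central transition state.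

Which way has charge moved between the partners? Partner A has given up 0.37 e of charge at the transition state, and partner B has taken up 0.37 e of charge at the transition state. On the carbonyl oxygen, a charge of -0.35 e on O8 at the reactant end of the path stands beside a charge of -0.53 e on O8 at the transition state. Which pair of frontier orbitals lies closer? The gap from the HOMO of partner A to the LUMO of partner B at B3LYP-D3(BJ)/def2-SVP, 4.3 eV, is smaller than the gap from the HOMO of partner B to the LUMO of partner A at B3LYP-D3(BJ)/def2-SVP, 7.9 eV.

What does the climb cost? Unless something else is named, barriers are counted from the separated molecules and given in free energy (harmonic, 1 M), in the gas phase, at PBE0-D3(BJ)/def2-SVP//B3LYP-D3(BJ)/def2-SVP. The two ends of the step are separated by a 10.5 kcal/mol reaction energy at PBE0-D3(BJ)/def2-SVP//B3LYP-D3(BJ)/def2-SVP in the gas phase, in free energy (harmonic, 1 M), between the separate, relaxed molecules of the two sides. For the saddle point itself, the electronic distortion energy of partner A at B3LYP-D3(BJ)/def2-SVP in the gas phase, 33.5 kcal/mol, is larger than that of partner B, 24.8 kcal/mol. The 33.5 kcal/mol of electronic energy to distort partner A, the 24.8 kcal/mol of electronic energy to distort partner B and the electronic interaction energy of -45.7 kcal/mol between them add up to the barrier of 12.6 kcal/mol in electronic energy above the separated molecules at B3LYP-D3(BJ)/def2-SVP in the gas phase. In free energy, the calculation gives a barrier of 23.2 kcal/mol at PBE0-D3(BJ)/def2-SVP//B3LYP-D3(BJ)/def2-SVP in the gas phase, in free energy (harmonic, 1 M), above the separated molecules. The blind forecast of 27.0 kcal/mol for the barrier in free energy (harmonic, 1 M) above the separated molecules at PBE0-D3(BJ)/def2-SVP//B3LYP-D3(BJ)/def2-SVP in the gas phase lies 3.8 kcal/mol over the calculated value.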